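How high is the barrier when the saturated ring of this compound leaves its resting shape? That was my question when you sent the drawing, and here it is: `[CH2:7]1[CH2:8][CH2:5][O:3][C@H:1]([N:6]2[c:4]3nc(C#N)nc(NCc4ccccc4)c3NC2)[CH2:2]1`. Both geometries and energies stem from OrbMol v2 (a neural network potential). The core is a pyrimidine ring that bears a nitrile on the carbon between its ring nitrogens and a benzylamino group on a further carbon. Fused to it lies another ring, made of N6, a methylene carbon, an amine nitrogen and the carbons shared with the pyrimidine, C4 among them. N6 holds the part that interests us: it is bonded to C1 of a tetrahydropyran, the carbon beside the ring oxygen O3. From C1 the ring runs C1-C2-C7-C8-C5-O3, and C1 also carries a hydrogen. What happens here is a tetrahydropyran ring moving out of its chair. The drawing leaves several things open. What shape does the ring begin in, and what shape does it reach? Where does N6 stand on C1 at the start? How deep is the pucker at each point? Do the fused rings hold still on their bond to C1? The ring starts as a chair and finishes as a boat-like form. In the chair, N6 on C1 is axial. A chair with an axial group need not be the lower of the ring's two chairs. The ring's puckering amplitude is 0.56 Å in the chair, 0.58 Å at the top and 0.76 Å in the boat-like form. A turn about N6-C1 comes with the motion. Now the energies. Numbers mean gas-phase electronic energy, counted from the starting form. From the chair the ring makes a climb of 6.5 kcal/mol to the saddle point. The path began from a single initial conformer. Counted from the start, the final form is 3.8 kcal/mol higher. That leaves a barrier of 2.7 kcal/mol for the way back. This is the first leg of a ring inversion; the way on to the other chair was not computed. The nitrile and the benzylamino arm sit out on the pyrimidine, away from the atoms of the moving ring. The potential stands in for ωB97M-V in def2-TZVPD.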